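In the reactant `C/[N:2]=[C:8](\c1ccc(Cl)cc1)[O:6][C:4](C)=O` an acetyl group sits on O6 and a methyl group on N2, and C8, the carbon that links these two heteroatoms, bears a para-chlorophenyl group. The product is `C[N:2]([C:8](c1ccc(Cl)cc1)=[O:6])[C:4](C)=O`, an imide in which N2 carries the methyl group, the acetyl group and a para-chlorobenzoyl group. As drawn, from left to right, this step is a Mumm rearrangement.

The reactant is an isoimide. N2 is its imine nitrogen, double-bonded to C8, and C8 is singly bonded to O6, the oxygen of an acetoxy group whose carbonyl carbon is C4. N2, C8, O6 and C4 stand in that order as an open chain of four atoms, and the reacting ends of this chain are N2 and C4. The new bond on the product side is N2-C4, which joins the imine nitrogen to the acetyl carbonyl carbon. The bond that is gone is O6-C4, which tied the acetyl group to the oxygen on C8. On the product side C8 and C4 are two carbonyl carbons linked through N2, and O6 is the carbonyl oxygen of C8. The acetyl group is bonded to O6 on the left of the arrow and to N2 on the right. Within the chain, C8-N2 drops to a single bond, and C8-O6 rises to a double bond.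

Both reaction energies are differences between the reactant and the product, each at its lowest located minimum, product side less reactant side; the geometries, the harmonic frequencies and the energies all come from one level, B3LYP-D3(BJ)/def2-SVP in the gas phase; throughout this class one molecule becomes another; 298.15 K, every species an ideal gas at 1 atm. The correction of this step is +2.0 kcal/mol: its reaction energy is -18.8 kcal/mol in electronic energy and -16.8 kcal/mol in free energy. The entropy term alone comes to +1.3 kcal/mol: as many molecules leave as entered, and what changes is mostly vibration; beside the entropy term stands +0.7 kcal/mol of zero-point energy and thermal enthalpy. For the 14,077 computed steps of whatever class in which one molecule becomes another, the largest with 26 non-hydrogen atoms, the median of the corrections is 0.0 kcal/mol and four in five fall between -1.7 kcal/mol and +2.8 kcal/mol; so a step of no known class is estimated by its electronic reaction energy unchanged, with 2.8 kcal/mol as the margin. Narrowed to this class (147 counted steps) the median correction is +1.7 kcal/mol and four in five fall between +1.0 kcal/mol and +2.3 kcal/mol; this step lies inside that range. The class's rule gives a further step's reaction energy in free energy as its electronic reaction energy plus 1.7 kcal/mol, give or take 0.7 kcal/mol, as far as that range reaches from the median; neither margin says how accurate a reaction energy is at this level: each measures the spread of the correction. Here the rule by the count of molecules leaves -18.8 kcal/mol as it stands, and the calculation gives -16.8 kcal/mol: a gap of 2.0 kcal/mol, inside that rule's margin of 2.8 kcal/mol. The class's rule on this step: -18.8 kcal/mol plus 1.7 kcal/mol gives -17.1 kcal/mol, 0.3 kcal/mol from the computed -16.8 kcal/mol, inside the class's margin of 0.7 kcal/mol; of the two the class's rule lands nearer.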